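Question: for the fragmentation `C[CH:1]([CH3:6])[CH:8](C)[CH3:7]>>C[CH:8]=[CH2:7].C[CH:1]=[CH2:6].[H][H]`, which bonds change, what does the saddle point look like, and how high is the barrier?

The reactant `C[CH:1]([CH3:6])[CH:8](C)[CH3:7]` has two methine carbons, C1 and C8, bonded to each other. Each of them carries two methyl groups. One methyl group on C1 is the reacting one, C6 with its hydrogen H6; one methyl group on C8 is the reacting one, C7 with its hydrogen H7. The other methyl group on each methine carbon is a spectator and is found on a propene in the products. Three bonds break: C8-C1, C7-H7 and C6-H6. One bond forms, H7-H6. C8-C7 rises to a double bond, and C1-C6 rises to a double bond. The products are two molecules of `C=CC` and one of `[H][H]`. The reacting atoms C1, C6, H6, H7, C7 and C8 make up a ring of six atoms at the transition state.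

The forecaster reasoned that three strong sigma bonds would have to be given up against one new sigma bond and two pi bonds. It reasoned that the spectator methyl groups would stabilise the developing double bonds somewhat, and that the stretching of the three bonds would remain the main cost. A very costly step was therefore expected. The forecaster argued that the two sides of the reactant are equivalent, so the transition state should keep this symmetry closely. The two carbon-hydrogen bonds should then be stretched to the same length, and neither should be further along than the other.

The data set of Grambow, Pattanaik and Green gives the saddle point and the energies at B97-D3/def2-mSVP: enthalpies in the gas phase, each side as the set optimised it, the molecules of a side together as one complex. Ours, at B3LYP-D3(BJ)/def2-SVP on the set's geometries, are the bond orders (Wiberg, IAO basis), the IAO charges and any energy named at that level. The set checked that the motion of the imaginary mode fits the bonds that change, and it reports no path followed down from the saddle point.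

What are the distances in the ring? The optimised saddle point has H7-H6 at 0.86 Å and C7-H7 at 1.58 Å and C8-C1 at 2.47 Å and C6-H6 at 1.55 Å at the transition state. For reference, the reactant shows C7-H7 measuring 1.10 Å in the reactant and C8-C1 measuring 1.55 Å. On the bond at C7, the blind forecast of 1.48 Å for C7-H7 at the transition state came out 0.10 Å too short, which counts as a hit. For its partner at C6: the forecast of 1.48 Å for C6-H6 came out 0.07 Å too short, which counts as a hit.

How far has each bond come? In terms of bond order, C7-H7 has made 70% of its change in bond order, and C6-H6 has made 69% of its change in bond order. The blind forecast that the two bonds would be equally far along at the transition state holds: at the transition state, C7-H7 and C6-H6 are about equally far along. The central carbon-carbon bond joins them: at the transition state, C7-H7, C8-C1 and C6-H6 are about equally far along. For the new bond, H7-H6 has made 60% of its change in bond order at the transition state. The two bonds that become double show a C8-C7 bond order of 1.59 and a C1-C6 bond order of 1.59. As to where the saddle point lies between the two sides, this is a late transition state.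

How high is the climb? The calculation gives a barrier of 76.8 kcal/mol above the reactant. Regarding this height, the blind forecast of 80.0 kcal/mol for the barrier came out 3.2 kcal/mol too high. The two sides compare by a reaction energy of 46.6 kcal/mol. The way back has a 30.2 kcal/mol reverse barrier above the products' complex.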